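At the reactant end of the path, before any bond has started to change, there are two molecules on the left of the arrow and one on the right, and the step reads `[Cl:9][C:5][Cl:7].FC(F)(F)[C:4]#[C:8]Cc1ccccc1>>FC(F)(F)[C:4]1=[C:8](Cc2ccccc2)[C@:5]1([Cl:9])[Cl:7]`. The step drawn here, read from left to right, is an addition of a singlet carbene to an alkyne (a cyclopropene forms).

Take stock of the left side. The carbene is `[Cl:9][C:5][Cl:7]`: its carbon, C5, carries two chlorine atoms, Cl7 and Cl9, and nothing else. There is no hydrogen on C5, and the drawing shows no formal charge on either molecule. The alkyne is `FC(F)(F)[C:4]#[C:8]Cc1ccccc1`, and its triple bond is C4-C8. Neither end of that triple bond carries a hydrogen, so this is an internal alkyne. The two ends carry different groups. C4 bears the trifluoromethyl group, one carbon with three fluorine atoms on it. C8 bears a benzyl group: a methylene carbon joined to C8, with a phenyl ring on that methylene.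

Now the right side, `FC(F)(F)[C:4]1=[C:8](Cc2ccccc2)[C:5]1([Cl:9])[Cl:7]`. Two new bonds stand there, C5-C4 and C5-C8, and both end on the carbene carbon. No bond is drawn as breaking. The product holds a three-membered ring. Its corners are C4, C8 and C5. C4-C8 is drawn triple on the left and double on the right, and it is the double bond of the ring. C5 is the saturated corner, with four bonds: to C4, to C8, to Cl7 and to Cl9. The two chlorine atoms stay on C5 from one end of the step to the other. The trifluoromethyl group stays on C4 and the benzyl group stays on C8, and both now stand as substituents on the double bond of the ring. The methylene carbon lies outside the ring, and so does the phenyl ring. No hydrogen moves anywhere in the step. What the step changes, as drawn, is confined to C4, C8 and C5.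

Counted from the complex of the two partners, the energies are electronic, at B3LYP-D3(BJ)/def2-SVP in the gas phase; how far a bond has come is measured by the share made of its change in Wiberg bond order from end to end of the path. 4.1 kcal/mol is the barrier, -66.1 kcal/mol the reaction energy. The saddle point has C5-C4 at 2.64 Å (bond order 0.23) and C5-C8 at 2.14 Å (bond order 0.29). There the two forming bonds have come 25% of their way on the mean; in its class, 207 steps computed alike, the median is 27% and eight of ten lie between 20% and 36%: this step lies inside that span. These steps split at their median reaction energy, -55.8 kcal/mol: the more downhill half has its saddle points at a median of 25%, the other half at 32%: in this class the bonds have come less far at the saddle points of the more downhill steps; this step is of the more downhill half. From class to class: of the 167 classes computed alike, the third whose median reaction energies are the most downhill (-107.9 kcal/mol to -35.0 kcal/mol) has its classes' saddle points at a median of 26%, the middle third 39%, the third at the uphill end (-7.8 kcal/mol to +38.4 kcal/mol) 51%; this step's class, at -55.8 kcal/mol, is of the first third; for related steps textbooks know this direction, the more downhill the earlier the saddle point, as the Hammond postulate. A next step of this step's class has 9 points to allow for around the class's median: eight of ten or more of its steps keep within that; less far the more downhill that next step is.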